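At the reactant end of the path stand two molecules with no bond between them. One, `C[C:2]1=[N+:3]([O-:7])CCC1`, is a five-membered ring in which C2 and N3 are joined by a double bond. C2 carries a methyl group; N3 carries a positive formal charge and is bonded to O7, which carries a negative formal charge. The other, `c1coc(C[C:4]#[CH:8])n1`, ends in the triple bond C4-C8: C8 carries a hydrogen, and C4 is bonded to a methylene group that leads to an oxazole ring. The two molecules are drawn to give `C[C@@:2]12CCC[N:3]1[O:7][CH:8]=[C:4]2Cc1ncco1`. Two bonds must form, C2-C4 and O7-C8, and they join C2, N3, O7, C8 and C4 into a new five-membered ring. That ring shares the bond between C2 and N3 with the ring already present, so C2 ends up bonded to its methyl group, to N3, to C4 and to a ring methylene group. C2-N3 drops to a single bond, and C4-C8 is drawn as a double bond in the product, with C8 still carrying its hydrogen and C4 its methylene group. As drawn, from left to right, this step is a 1,3-dipolar cycloaddition of a nitrone to an alkyne.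

The path itself comes next. Here the level is B3LYP-D3(BJ)/def2-SVP in the gas phase, energies are told in electronic energy and a barrier is measured from the complex of the two partners, save where something else is named. By bond order is meant the Wiberg bond order in the IAO basis. Near the start of the stretch in which the bonds change, what separates C2 from C4 and O7 from C8, and what is the energy? The point at 1% of the stretch of the path in which the bonds change has an electronic energy at B3LYP-D3(BJ)/def2-SVP in the gas phase of 9.4 kcal/mol above the complex of the two partners, with 2.72 Å for C2-C4 (bond order 0.05), 2.40 Å for O7-C8 (0.08). Where does the transition state lie? The transition state comes at 41% of the stretch of the path in which the bonds change. How high is the barrier? The calculation gives a barrier of 19.4 kcal/mol at B3LYP-D3(BJ)/def2-SVP in the gas phase, in electronic energy, above the complex of the two partners. Beside it stands a barrier of 21.8 kcal/mol at ωB97M-V/def2-TZVP//B3LYP-D3(BJ)/def2-SVP in the gas phase, in electronic energy, above the complex of the two partners. How far have the bond changes come at that point? Judged by how far the bond changes have come at the transition state, 32% on average (under 40% early, over 60% late), the transition state is early; the per cent of the stretch says where it lies on the way, which is another measure. Along the path the bonds change in one stage. And near the close of that stretch, what separates C2 from C4 and O7 from C8? The point at 98% of the stretch of the path in which the bonds change has an electronic energy at B3LYP-D3(BJ)/def2-SVP in the gas phase of 25.0 kcal/mol below the complex of the two partners, with 1.65 Å for C2-C4 (bond order 0.91), 1.43 Å for O7-C8 (1.01). The point at 98% of that stretch is not the path's end: its energy stands 9.6 kcal/mol above the minimum at the product end of the path. The step has a -34.6 kcal/mol reaction energy at B3LYP-D3(BJ)/def2-SVP in the gas phase, in electronic energy, between the minima at the two ends of the path.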